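What exactly changes between the two sides of this step, atom by atom?

Start from the drawing, with labels on the reacting atoms: `CC(=O)[N:7]=[S@@:3](C(C)(C)C)[CH2:1][CH:2]=[CH2:4]>>CC(=O)[N:7]([CH2:4][CH:2]=[CH2:1])[S:3]C(C)(C)C`. As drawn, from left to right, this step is a [2,3] rearrangement of an allyl sulfilimine to an N-allyl sulfenamide.

On the left, S3 carries three groups: a tert-butyl group, the allyl chain through its methylene carbon C1, and N7 by a drawn double bond; the drawing also fixes the configuration at S3. Besides S3, N7 bears an acetyl group. Along the chain, C1 is joined to C2, a carbon with one hydrogen, and C2 is joined by a double bond to C4, the methylene end. On the right, N7 is a nitrogen with three partners: the acetyl group, S3 and C4. S3 holds N7 and the tert-butyl group, each by a single bond. The new bond is C4-N7, which ties the chain to nitrogen through C4. C1-S3 breaks, and the chain has no bond to sulfur on this side. Within the chain, C2-C1 rises to a double bond and C4-C2 drops to a single bond. C1 is the methylene end on the right.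

All energies are electronic energies in the gas phase; both levels are run on one set of geometries, from B3LYP-D3(BJ)/def2-SVP; each reaction energy is taken between the reactant and the product, each at its lowest located minimum. For this step the calculation gives a reaction energy of -27.7 kcal/mol at B3LYP-D3(BJ)/def2-SVP and of -20.0 kcal/mol at B3LYP-D3(BJ)/def2-TZVP; that is a shift of +7.7 kcal/mol. In this class, with 70 steps counted, the shift has a median of +8.7 kcal/mol, eight of ten from +7.9 kcal/mol to +9.6 kcal/mol; among those counted, this step lies under that span. With a further step of this class in hand, add 8.7 kcal/mol to its reaction energy at B3LYP-D3(BJ)/def2-SVP to estimate the one at B3LYP-D3(BJ)/def2-TZVP, with a margin of 0.9 kcal/mol, that span's farthest reach from its median; the margin is on the shift between the two levels alone, not on how accurate either level is. Worked on this step, -27.7 kcal/mol plus 8.7 kcal/mol makes -19.0 kcal/mol, where B3LYP-D3(BJ)/def2-TZVP gives -20.0 kcal/mol; the difference, 1.0 kcal/mol, is outside the margin; taken over unchanged, the value at B3LYP-D3(BJ)/def2-SVP would lie 7.7 kcal/mol from the one at B3LYP-D3(BJ)/def2-TZVP.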